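`O=C(O)c1ccc(-n2c[c:4](/[CH:6]=[N:7]/Nc3ccccc3)[c:10](-[c:1]3[cH:2]cc(F)c[c:8]3[F:3])[n:9]2)cc1`
`Nc1s[c:15]([C:11](N)=O)[c:12](-[c:13]2[cH:16]cc(F)c[c:19]2F)[c:14]1[C:18](N)=O`

The bonds that turn are C10-C1 in `O=C(O)c1ccc(-n2c[c:4](/[CH:6]=[N:7]/Nc3ccccc3)[c:10](-[c:1]3[cH:2]cc(F)c[c:8]3[F:3])[n:9]2)cc1` and C12-C13 in `Nc1s[c:15]([C:11](N)=O)[c:12](-[c:13]2[cH:16]cc(F)c[c:19]2F)[c:14]1[C:18](N)=O`. Which of them costs more to spin? Start with what the drawings give you, and leave the energies for later. Each shows the passage of two joined aromatic rings through one plane.

Begin with what is alike. Each bond joins a five-membered aromatic ring to a six-membered aromatic ring, and that six-membered ring is the same in both drawings: a benzene ring carrying fluorine twice. Now look at what differs, which is the five-membered ring and the groups it wears. In case A that ring holds a pair of adjacent nitrogens, and the nitrogen bonded to N9 carries a benzene ring with a carboxylic acid group opposite the point of attachment. In case B the ring holds a sulfur atom, and an amino group sits on the carbon between the sulfur and C14.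

Next, list the atoms that do the meeting. Of the four atoms beside the axis of case A, N9 is bare, C4 bears an alkene or imine carbon, C2 bears a hydrogen and C8 bears a fluorine. That carbon is C6, double-bonded to N7, and N7 is bonded to an amine nitrogen carrying a phenyl ring. Of the four atoms beside the axis of case B, C19 bears a fluorine, C16 bears a hydrogen, C14 bears an acyl carbon and C15 bears an acyl carbon. Those carbons, C11 and C18, each belong to an amide group.

Walk through the turn of case A, and keep your eye on the chain at C4. At the transition state C4 of case A faces C2 and N9 faces C8. The angle between the two ring planes of case A is about 55° in the first minimum, 5° at the transition state and about 60° in the second minimum. The torsion C4-C10-C1-C8 of case A measures -173° at the transition state. C10-C1 of case A is 1.47 Å in the first minimum, 1.48 Å at the transition state and 1.48 Å in the second minimum. The angle C10-C1-C2 of case A moves from 121° through 122° at the transition state to 121°. Here N7 belongs to the chain and H2 sits on C2. At the transition state N7···H2 of case A is down to 2.07 Å. N9···F3 of case A at 2.59 Å is the closest contact on its side at the transition state. The group joined through C4-C6 of case A turns along with it.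

Walk through case B the same way, this time with an amide group on each flank of the five-membered ring. Going through the plane brings C14 of case B past C16 and C15 past C19. In the first minimum the angle between the two ring planes of case B is about 80°, at the transition state 6°, in the second minimum about 70°. Here C18 is the amide carbon on C14 and H16 sits on C16. C18···H16 of case B closes to 2.27 Å at the transition state. The motion takes a turn about C11-C15 of case B with it. The group joined through C14-C18 of case B turns along with it.

Now bring in the energies. Read each energy as a gas-phase electronic energy and each barrier as the height above the first minimum. Structures and energies are those of the neural network potential OrbMol v2, which imitates ωB97M-V/def2-TZVPD; each barrier comes from one starting conformer only. The ledger for the turn of the first drawing holds a climb of 6.4 kcal/mol to the saddle point for case A and a return barrier of case A of 5.3 kcal/mol. The step of case A ends 1.1 kcal/mol above where it began. The second drawing then presents a barrier of 20.4 kcal/mol for case B. Counted from the start, the final form of case B is 1.2 kcal/mol higher.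

Put the pair side by side to answer your question. Case B has the higher barrier, 14.0 kcal/mol above that of case A. These are different molecules, so a gap between them need not come from the axis or ring alone. In each case one way over the top was computed, and others may exist.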